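The forecaster could see the two structures, the bonds that change, the level and the medium, and it could see no number from the calculation. The drawing it worked from is `C1CC1[N+:3](=[CH2:2])[O-:1].CN(C)[CH:8]=[CH2:5]>>CN(C)[C@H:8]1[O:1][N:3](C2CC2)[CH2:2][CH2:5]1`. As drawn, from left to right, this step is a 1,3-dipolar cycloaddition of a nitrone to an alkene. As drawn, partner A is `[CH2:2]=[N+:3]([O-:1])C1CC1`, which bears O1, C2 and N3, and partner B is `[CH2:5]=[CH:8]N(C)C`, which bears C5 and C8.

Reading the drawing as a synthetic chemist, I start with partner A. C2 is a bare methylene end joined to N3, O1 carries the formal negative charge, and N3 carries the formal positive charge along with a cyclopropyl group. In partner B the dimethylamino group stands on C8, and C5 is the methylene end of the double bond. Two bonds form, C2-C5 and O1-C8, and they close a five-membered ring made of O1, N3, C2, C5 and C8. C2-N3 drops to a single bond, and C5-C8 drops to a single bond. In the product C8 carries both O1 and the dimethylamino group.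

The forecaster reasoned that an unsubstituted C2 should be quite electrophilic, and that the dimethylamino group on C8 should make C5 nucleophilic. The forecaster expected the main contact to be between the filled orbital of partner B at C5 and the empty orbital of partner A at C2. The forecaster expected C2-C5 to be moderately advanced at the transition state and O1-C8 to remain long. The forecaster concluded that the transition state would lie early, since the bonds should still be long and the two frameworks only slightly pyramidalized. The forecaster reasoned that a very strong donor meeting an unsubstituted C2 should give a low electronic barrier. It reasoned that the entropic cost of bringing two molecules together would then make up the bulk of the free-energy barrier.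

What I want from a calculation at the start is geometry: how close have the new bonds come at the top of the climb? The finished ring has C2-C5 at 1.53 Å at the product end of the path, and the optimised transition state has C2-C5 at 2.07 Å at the transition state. The forecast of 2.10 Å for C2-C5 was 0.03 Å too long, which counts as a hit. At the oxygen end, the finished ring has O1-C8 at 1.47 Å at the product end of the path, and the transition state has O1-C8 at 2.39 Å at the transition state. On this second contact, the forecast of 2.50 Å for O1-C8 was 0.11 Å too long, which counts as a hit.

Next come the bonds themselves, and bond orders are Wiberg bond orders in the IAO basis and charges are IAO charges, at B3LYP-D3(BJ)/def2-SVP. The bond order of C2-C5 at the transition state, 0.45, is larger than that of O1-C8, 0.22. In the calculation, C2-C5 stands at 46% of its change in bond order at the transition state, and O1-C8 stands at 25% of its change in bond order. The two forming bonds have made 35% of their change in bond order on average. The bonds already present in the partners show a bond order of 1.34 for C2-N3, a bond order of 1.42 for C5-C8 and a bond order of 1.17 for N3-O1. Along the path the bonds change in one stage. As to where the saddle point lies on the path, the blind forecast that the transition state would be early holds: this is an early transition state.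

Now for what it costs to get there. For the energies, here the level is ωB97M-V/def2-TZVP//B3LYP-D3(BJ)/def2-SVP in the gas phase, energies are told in free energy (low modes after Grimme, 1 M) and a barrier is measured from the separated molecules, save where something else is named. The electronic distortion energy of partner A at B3LYP-D3(BJ)/def2-SVP in the gas phase, 15.4 kcal/mol, is larger than that of partner B, 6.9 kcal/mol. Set against the attraction between the partners, the 15.4 kcal/mol of electronic energy to distort partner A, the 6.9 kcal/mol of electronic energy to distort partner B and the electronic interaction energy of -16.6 kcal/mol between them add up to the barrier of 5.7 kcal/mol in electronic energy above the separated molecules at B3LYP-D3(BJ)/def2-SVP in the gas phase. Over the whole step the calculation has a -19.4 kcal/mol reaction energy in free energy (low modes after Grimme, 1 M) between the separate, relaxed molecules of the two sides at ωB97M-V/def2-TZVP//B3LYP-D3(BJ)/def2-SVP in the gas phase. For the climb itself, the computed answer is a 23.9 kcal/mol barrier in free energy (low modes after Grimme, 1 M) above the separated molecules at ωB97M-V/def2-TZVP//B3LYP-D3(BJ)/def2-SVP in the gas phase. The blind forecast of 21.0 kcal/mol for the barrier in free energy (low modes after Grimme, 1 M) above the separated molecules at ωB97M-V/def2-TZVP//B3LYP-D3(BJ)/def2-SVP in the gas phase was 2.9 kcal/mol too low.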